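The first thing the forecaster thought on seeing `c1(ccc(OC)cc1)-c1ccc2c(c(sc2n1)[C@@:4]([O-:3])(OC)[NH2+:8]CCC)N.[nH:9]1cccc[c:7]1=[O:1]>>[NH:8]([C@@:4](c1c(N)c2ccc(nc2s1)-c1ccc(OC)cc1)(OC)[OH:3])CCC.[n:9]1[c:7](cccc1)[OH:1]` was that the charge-separated substrate would be very high in energy. As drawn, the step is a proton relay via 2-pyridone which converts a zwitterionic tetrahedral adduct into the neutral form. The drawing fixes what must change. In the substrate O3 carries the formal negative charge and N8 the formal positive one, and both are bonded to C4. In the pyridone H9 stands on N9, and O1 is doubly bonded to C7. Two bonds form, O3-H9 and H8-O1, and two break, N8-H8 and N9-H9. In the products the former H9 stands on O3 and the former H8 on O1, and neither formal charge remains.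

What has to be known? How large is the barrier, and where does H9 stand at the saddle point? The forecaster reasoned that neutralising both charges should release a great deal of energy. It concluded that the transition state should come early. The forecaster expected a shallow well for the reactants. It thought that zero-point and thermal corrections should shrink the barrier further for a moving proton. From all this the forecaster inferred a figure for the barrier. The forecaster judged the alkoxide oxygen O3 to be the strongest base present. It pictured H9 nearly shared between N9 and O3. It reasoned that an early transition state should leave H9 slightly closer to N9, and it guessed a length for each of the two contacts.

Those figures need a test against a calculation. The source of both geometries and energies is a neural network potential named OrbMol v2. Counting starts at the path's first minimum, with gas-phase free energy (low modes after Grimme, 1 atm and 298 K), unless noted; at the start of the path the molecules form one complex.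

How large is the barrier, then? The calculation shows a 1.4 kcal/mol barrier. The blind guess of 3.0 kcal/mol for the barrier came out 1.6 kcal/mol too high. What does the step yield? Its balance is a reaction energy of -2.5 kcal/mol between the minima at either end, where the products stay together as one complex. The path began from a single starting conformer.

Now the geometry. Where does H9 stand? The reactant has N9-H9 measuring 1.05 Å at the reactant end, and the saddle point has N9-H9 measuring 1.33 Å at the saddle point. The forecast of 1.20 Å for N9-H9 came out 0.13 Å too short.

And where does H8 stand? The reactant shows N8-H8 of length 1.04 Å in the path's first minimum, and the transition state shows an N8-H8 length of 1.10 Å in the transition state. N9-H9 at the transition state, 1.33 Å, is longer than N8-H8, 1.10 Å. On the receiving side, the saddle point has H8-O1 at 1.49 Å at the transition state, and the product has H8-O1 at 1.00 Å at the path's product end.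

How much bonding does each contact carry? Bond orders are Wiberg values, taken from GFN2-xTB. For H9 the saddle point shows an N9-H9 bond order of 0.37 at the saddle point and an O3-H9 bond order of 0.49. For H8 it shows an N8-H8 bond order of 0.70 and an H8-O1 bond order of 0.19. What of the heavy atoms? Around C4 the transition state has a C4-O3 bond order of 1.11 and a C4-N8 bond order of 0.79, and the pyridone ring has an O1-C7 bond order of 1.39.

One length remains to be asked for: the contact between O3 and H9. The product has O3-H9 at 0.99 Å at the product end, and the saddle point has O3-H9 measuring 1.16 Å in the transition state. The guess of 1.30 Å for O3-H9 turned out 0.14 Å too long. The potential aims to copy ωB97M-V/def2-TZVPD. The energy of the saddle point was lowered by three tenths of a kcal/mol, to match DFT on related steps.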